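Let us start with what is on the board. Our reactant is `O[CH2:8][C@H:9]1C[C@H:6]1[OH:3]`, a cyclopropane that carries two groups on neighbouring ring carbons. C6 is a ring carbon and bears the hydroxyl group made of O3 and H3. C9 is the ring carbon next to it and bears the hydroxymethyl group, whose carbon is C8. C8 holds H8 and a second hydroxyl group that stays as it is. With labels the whole change is `O[CH2:8][C@H:9]1C[C@H:6]1[OH:3]>>[H][H].O/[CH:8]=[CH:9]/C[CH:6]=[O:3]`.

We count the bonds. C8-H8 breaks, O3-H3 breaks and the ring bond C9-C6 breaks, while H8-H3 forms and leaves as `[H][H]`. In the drawn product `[O:3]=[CH:6]C/[CH:9]=[CH:8]/O` C8-C9 rises to a double bond and C6-O3 rises to a double bond as well. The atoms H8, C8, C9, C6, O3 and H3 close a ring of six atoms in the transition state.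

What would one expect from the structures alone? The forecaster reasoned that expelling the two hydrogens should be costly, because two strong bonds to hydrogen would have to be given up. It thought that opening the small ring and making a carbonyl group would give part of that cost back, so the barrier was expected to be very high but below that of a simple alcohol dehydrogenation. On the sequence, the forecaster pictured H8 leaving like a hydride and H3 becoming like a proton, so it expected O3-H3 to lengthen before H8-H3 had truly formed. The forecaster argued that the stabilisation should come from product-like features, so the transition state would lie late. The forecaster held that C9-C6 would lag, and that the ring would open in a second stage of its own after the hydrogen transfer.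

Now we walk the path. Two conventions before any number: barriers are counted from the minimum at the reactant end of the path; unless something else is named they are given in electronic energy, in the gas phase, at B3LYP-D3(BJ)/def2-SVP, and bond orders are Wiberg bond orders in the IAO basis.

We look at the reactant end, at the gap between the two hydrogens and at the ring bond: at 3% of the stretch of the path in which the bonds change the electronic energy at B3LYP-D3(BJ)/def2-SVP in the gas phase is 19.7 kcal/mol above the minimum at the reactant end of the path, with H8-H3 at 1.47 Å (bond order 0.04), C8-H8 at 1.12 Å (0.89), C9-C6 at 1.75 Å (0.86), O3-H3 at 0.99 Å (0.82).

Where does the top of the path lie? The calculation gives that the transition state comes at 45% of the stretch of the path in which the bonds change. On the position: the blind forecast that the transition state would be late does not hold: judged by how far the bond changes have come, the transition state is central.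

How high is that top? The calculation gives a 51.5 kcal/mol barrier in electronic energy above the minimum at the reactant end of the path at B3LYP-D3(BJ)/def2-SVP in the gas phase. Beside it stands a 60.6 kcal/mol barrier in electronic energy above the minimum at the reactant end of the path at ωB97M-V/def2-TZVP//B3LYP-D3(BJ)/def2-SVP in the gas phase. On the height: the blind forecast of 50.0 kcal/mol for the barrier in electronic energy above the minimum at the reactant end of the path at B3LYP-D3(BJ)/def2-SVP in the gas phase came out 1.5 kcal/mol too low, which counts as a hit.

Do the two bonds to hydrogen part company at the top? In the calculation, at the transition state, C8-H8 and O3-H3 are about equally far along. On the sequence: the blind forecast that O3-H3 would change before H8-H3 along the path stays open: the calculation does not settle it.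

What remains to look at is the product end, where we ask how the departing pair of hydrogens and the former ring bond stand: at 99% of the stretch of the path in which the bonds change the electronic energy at B3LYP-D3(BJ)/def2-SVP in the gas phase is 25.3 kcal/mol above the minimum at the reactant end of the path, with H8-H3 at 0.76 Å (bond order 0.94), C8-H8 at 2.28 Å (0.02), C9-C6 at 2.13 Å (0.11), O3-H3 at 1.85 Å (0.04).

On the shape of the path: the blind forecast that the path would run in two stages does not hold: the path has a single stage.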